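`CC(=O)c1ccc(/[C:4](=[CH:7]/[CH:9]=[CH2:5])[CH:6]=[CH2:3])cc1>>CC(=O)c1ccc([C:4]2=[CH:6][CH2:3][CH2:5][CH:9]=[CH:7]2)cc1`

`C1CC1/[C:4](=[CH:7]/[CH:9]=[CH2:5])[CH:6]=[CH2:3]>>C1CC1[C:4]1=[CH:6][CH2:3][CH2:5][CH:9]=[CH:7]1`

Read from left to right, both reactions drawn here are of one class: each is a 6 pi electrocyclic ring closure.

What stays the same in both reactions is a chain of six carbons, running C3, C6, C4, C7, C9, C5. Each starting molecule is an open-chain triene: its double bonds are C6-C3, C7-C4 and C5-C9, linked by the single bonds C4-C6 and C9-C7. C3 and C5 are the two methylene ends of the chain. The 4-acetylphenyl member and the cyclopropyl member close this chain in one and the same way: C5-C3 forms, joining the two ends, and it is the one new bond of the step. No bond breaks outright. C6-C3, C7-C4 and C5-C9 each drop to a single bond, while C9-C7 and C4-C6 each rise to a double bond.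

The one group that is changed stands on C4. The 4-acetylphenyl member carries a benzene ring there, with an acetyl group on the ring carbon opposite the point of attachment. The cyclopropyl member carries a three-membered carbon ring there, joined through one of its carbons. C4 is neither end of the new bond: its bonds to C6 and C7 change order, and C3 stands two bonds away from it. Each product is a six-membered carbon ring holding two double bonds joined by a single bond, next to two neighbouring methylene groups. C4 keeps the changed group as a substituent on this ring.

The numbers compared are electronic energies at B3LYP-D3(BJ)/def2-SVP; which barrier is the lower is said only for gaps over 1.0 kcal/mol; no structure is optimised anew in the solvent model: the geometries are the gas-phase ones; a barrier means, for both members, the height above the reactant at its lowest located minimum.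

In the gas phase the calculation gives 26.6 kcal/mol for the 4-acetylphenyl member and 28.0 kcal/mol for the cyclopropyl member; the gap is 1.4 kcal/mol, and the lower barrier is the 4-acetylphenyl member's.

The 4-acetylphenyl member's barrier stands at 26.6 kcal/mol and the cyclopropyl member's at 28.1 kcal/mol in a conductor-like polarizable continuum model of toluene: the 4-acetylphenyl member has the lower barrier, by 1.5 kcal/mol.

The barriers move by 0.0 kcal/mol for the 4-acetylphenyl member and by +0.1 kcal/mol for the cyclopropyl member between the gas phase and the conductor-like model of toluene; the gap, the cyclopropyl member's barrier less the 4-acetylphenyl member's, goes from +1.4 kcal/mol to +1.5 kcal/mol: a move of 0.1 kcal/mol.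

Taking the counted pairs of the class together, 146 pairs of 97 reactions, the sizes of the moves have these medians: 0.1 kcal/mol for a barrier, 0.1 kcal/mol for a gap; for eight of ten gaps the move is 0.2 kcal/mol or less; the order that is called in the gas phase, in 92 pairs, stands in the conductor-like model of toluene in 87, is turned round in none and is too close to call in 5; this pair is among those counted.

For a further pair of this class, the gap in the conductor-like model of toluene is estimated as the gap in the gas phase, plus or minus 0.2 kcal/mol in eight cases of ten; the barriers themselves move no further in this class: 0.1 kcal/mol in the median against 0.1 kcal/mol; what is counted is what the change of medium does to a pair's gap, not the error of the continuum model.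

With 0.1 kcal/mol, the move of this pair's gap lies within the allowance of 0.2 kcal/mol; the order of the two holds, with the 4-acetylphenyl member the lower in the gas phase as in the conductor-like model of toluene.

How often such an estimate holds was counted on some computed cases of the class; for further cases it may hold less often.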